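Student: When the small dipole adds to the allyl group of this maleimide, what happens to the bonds along the way, and how high is the climb?

Let us begin with what the drawings show. The first partner is `[CH:7]#[N+:9][O-:8]`, three heavy atoms in a row: the carbon C7 carries one hydrogen and is drawn with a triple bond to N9, N9 bears the formal positive charge, and O8 at the other end bears the formal negative charge. The second partner is `O=C1C=CC(=O)N1C[CH:5]=[CH2:4]`. Its reacting atoms are the terminal methylene carbon C4 and its neighbour C5, drawn with a double bond between them. C5 is attached to a methylene group, and that methylene group hangs on the nitrogen of a five-membered imide ring with two carbonyl groups and a ring double bond of its own. That ring double bond is drawn unchanged in the product, `O=C1C=CC(=O)N1C[C@@H:5]1[O:8][N:9]=[CH:7][CH2:4]1`.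

Comparing both sides of the arrow, two bonds form: C7-C4 is a new bond and O8-C5 is a new bond. C7-N9 drops to a double bond, and C4-C5 drops to a single bond. The product contains a new five-membered ring, and C5 becomes a stereocentre in it.

That leaves several things open. Does the path pass through an intermediate? Where on it does the transition state lie? How far has each new bond come at a given point? How high is the top?

Some conventions come next: the charges are IAO charges and the bond orders are of Wiberg's kind, in the IAO basis. Also, energies are given in electronic energy at B3LYP-D3(BJ)/def2-SVP in the gas phase, unless something else is named, and a barrier is counted from the complex of the two partners.

On the question of an intermediate, the path runs in one stage. The reacting atoms form a ring of five atoms at the saddle point.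

Now walk from the reactant end and look at the two gaps, the one between the carbons and the one between oxygen and carbon. On the way up, at 24% of the stretch of the path in which the bonds change the electronic energy at B3LYP-D3(BJ)/def2-SVP in the gas phase is 13.8 kcal/mol above the complex of the two partners, with C7-C4 at 2.24 Å (bond order 0.24), O8-C5 at 2.49 Å (0.15).

Where is the top from here? In the calculation, the transition state comes at 30% of the stretch of the path in which the bonds change, and judged by how far the bond changes have come, the transition state is early. The computed climb is a barrier of 14.3 kcal/mol in electronic energy above the complex of the two partners at B3LYP-D3(BJ)/def2-SVP in the gas phase. A single-point energy on the same geometry yields a barrier of 18.0 kcal/mol in electronic energy above the complex of the two partners at ωB97M-V/def2-TZVP//B3LYP-D3(BJ)/def2-SVP in the gas phase.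

Beyond the top, ask when each new bond reaches its midpoint. For the carbon-carbon contact, C7-C4 is half changed at 40% of the stretch of the path in which the bonds change. For the oxygen end, O8-C5 is half changed at 55% of that stretch.

Finally, look at the same two distances on the product side, where the ring is closing: at 73% of the stretch of the path in which the bonds change the electronic energy at B3LYP-D3(BJ)/def2-SVP in the gas phase is 10.3 kcal/mol below the complex of the two partners, with C7-C4 at 1.57 Å (bond order 0.92), O8-C5 at 2.03 Å (0.63).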